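`C/[C:6]([CH3:3])=[CH:4]/[N-:2][N+:10]#[C:7]C1CC1`

C7 carries a cyclopropyl ring and is joined by a triple bond to N10, which bears the formal positive charge. N2, next to N10, bears the formal negative charge and is bonded on its other side to C4. C4 is joined by a double bond to C6, and C6 carries two methyl groups, one of them C3.

The step as drawn is `C/[C:6]([CH3:3])=[CH:4]/[N-:2][N+:10]#[C:7]C1CC1>>C[C:6](=[CH2:3])/[CH:4]=[N:2]\[N:10]=[CH:7]\C1CC1`. H3 leaves C3 for C7: H3-C3 breaks and H3-C7 forms. Between those two carbons lie C6, C4, N2 and N10, so the chain counts six atoms with both ends included. In the drawn product, C3-C6 rises to a double bond, C4-N2 rises to a double bond and C6-C4 drops to a single bond. N10-C7 is triple on the left of the drawing and double on the right. The second methyl group on C6 and the cyclopropyl ring on C7 stand on both sides alike.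

The step drawn here, read from left to right, is a [1,6] shift of hydrogen from a methyl group, cis to the dipole on the far carbon of the vinyl group, to the nitrile carbon of an N-vinyl nitrile imine, giving an azine. This shift is one of two rival steps of this nitrile imine, and this calculation does not show it to beat the other, ring closure to a 4H-pyrazole.

A drawing is a claim, and a careful reader wants distances and energies from the calculation. Its terms come in here. Here the level is B3LYP-D3(BJ)/def2-SVP in the gas phase, energies are told in electronic energy and a barrier is measured from the minimum at the reactant end of the path, save where something else is named. Charges are IAO charges and bond orders are Wiberg bond orders in the IAO basis.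

H3 is the atom to follow, and C3 and C7 are the two carbons to measure it against. How far does H3 stand from C7, and how far from C3? The point at 4% of the stretch of the path in which the bonds change has an electronic energy at B3LYP-D3(BJ)/def2-SVP in the gas phase of 9.6 kcal/mol above the minimum at the reactant end of the path, with 2.00 Å for H3-C7 (bond order 0.05), 1.11 Å for H3-C3 (0.90).

The path runs in one stage. At what place on that path does the transition state lie? The transition state is reached at 54% of the stretch of the path in which the bonds change. Is that place also the measure of how far the bond orders of H3-C3 and H3-C7 have moved? At the transition state the two forming and breaking bonds stand, on average, at 48% of their change in bond order; under 40% counts as early and over 60% as late, so it is central; the per cent of the stretch measures something else, the place on the way.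

How high is the transition state, then? The climb comes out as a 21.0 kcal/mol barrier above the minimum at the reactant end of the path, in electronic energy at B3LYP-D3(BJ)/def2-SVP in the gas phase. Beside it stands a 22.4 kcal/mol barrier above the minimum at the reactant end of the path, in electronic energy at ωB97M-V/def2-TZVP//B3LYP-D3(BJ)/def2-SVP in the gas phase.

Back to the two carbons. Where does H3 stand between C3 and C7 at the close of the stretch? The point at 100% of the stretch of the path in which the bonds change has an electronic energy at B3LYP-D3(BJ)/def2-SVP in the gas phase of 5.3 kcal/mol above the minimum at the reactant end of the path, with 1.10 Å for H3-C7 (bond order 0.87), 2.02 Å for H3-C3 (0.04). The path goes on beyond the point at 100% of that stretch: the energy there is still 27.5 kcal/mol above the minimum at the product end of the path. For the whole step the calculation finds a reaction energy that comes to -22.2 kcal/mol between the minima at the two ends of the path, in electronic energy at B3LYP-D3(BJ)/def2-SVP in the gas phase.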